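Start with what the forecaster had in front of it. It could see the structures, the bonds that change, the level, the medium and the question asked. It could see no number of the calculation. You get the same drawing: `O=[c:7]1[o:8][n:3][c:6](-[c:9]2ccc(-c3ccc(F)cc3)nc2)[o:5]1>>O=[C:7]=[O:8].Fc1ccc(-c2cc[c:9]([N:3]=[C:6]=[O:5])cn2)cc1`.

The step drawn here, read from left to right, is a loss of carbon dioxide from a dioxazolone to an isocyanate (the Lossen type).

Read it slowly, as you would at the board. The reactant holds a five-membered ring. C7 carries the carbonyl oxygen outside that ring. O8 joins C7 to N3, and O5 joins C7 to C6. C6 carries the pyridine ring through C9, and that pyridine ring bears a fluorophenyl group. Now compare the two sides. C9-N3 forms, while C9-C6, N3-O8 and C7-O5 break. Carbon dioxide leaves with C7 and O8, and the isocyanate keeps N3, C6 and O5, with C9 now on N3.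

What would you conclude from the drawing alone? The forecaster reasoned that N3-O8 would be the weakest bond of the ring and that its cleavage would be the trigger. The forecaster pictured C7-O5 letting go as N3-O8 stretched. It expected an electron-poor N3 to pull the pyridyl group across from C6. The forecaster thought the pyridyl ring somewhat electron-poor, and it reasoned that such a ring would give that move no help. For the barrier the forecaster guessed one firm figure. And the lengths? The forecaster expected N3-O8 to be well on its way to breaking at the transition state. C9-N3 should be only beginning to form, with the aryl ring bridging C6 and N3. The triggering bond should be stretched by then, while the pyridyl move and the loss of carbon dioxide should still be incomplete. The forecaster judged that the transition state should lie in the middle of the path.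

Now the calculation. Take the bond that is new in the isocyanate. The optimised structures have C9-N3 measuring 1.39 Å at the product end of the path and C9-N3 measuring 2.14 Å at the transition state. The forecast of 2.05 Å for C9-N3 is 0.09 Å shorter than the calculated value and counts as a hit.

Turn to N3-O8. The ring starts out with N3-O8 measuring 1.40 Å at the reactant end of the path, and the computed path brings N3-O8 measuring 1.93 Å at the transition state. The forecast of 1.85 Å for N3-O8 is 0.08 Å shorter than the calculated value and counts as a hit.

What about C9-C6 and C7-O5? One pair of values is C9-C6 measuring 1.45 Å at the reactant end of the path and C9-C6 measuring 1.52 Å at the transition state. The other pair is C7-O5 measuring 1.38 Å at the reactant end of the path and C7-O5 measuring 2.10 Å at the transition state.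

Lengths are one measure, and you can take a second. By bond order is meant the Wiberg bond order in the IAO basis, by charge the IAO charge, at B3LYP-D3(BJ)/def2-SVP. The forming bond carries a bond order of 0.17 for C9-N3 at the transition state. The bond order of C9-C6 at the transition state, 0.86, is larger than that of N3-O8, 0.35, and the bond order of C7-O5 at the transition state, 0.21, is smaller than that of N3-O8, 0.35. Two other bonds belong here, with a bond order of 1.49 for C6-O5 at the transition state and a bond order of 1.66 for O8-C7.

Look at the two ring oxygens as well. The calculation pairs O5 with a charge of -0.30 e at the reactant end of the path with O5 with a charge of -0.46 e at the transition state. For the other oxygen you get O8 with a charge of -0.21 e at the reactant end of the path and O8 with a charge of -0.30 e at the transition state.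

How far has each bond come? C9-N3 has covered 15% of the way to its product bond order. Of the bonds that break, C9-C6 has covered 20% of the way to its product bond order, N3-O8 has covered 65% of the way to its product bond order and C7-O5 has covered 78% of the way to its product bond order. At the transition state, C9-C6 and C9-N3 are about equally far along. Where does that leave the transition state as a whole? The four forming and breaking bonds have made 45% of their change in bond order on average at the transition state, and the calculation adds a synchronicity of 0.60 at the transition state. The blind forecast that the transition state would be central holds: the transition state is central.

That leaves the energy, so where does the path end, and how high is the pass? Barriers are counted from the minimum at the reactant end of the path; unless something else is named they are given in electronic energy, in the gas phase, at ωB97M-V/def2-TZVP//B3LYP-D3(BJ)/def2-SVP. For the step as a whole, the calculation gives a reaction energy of -41.2 kcal/mol in electronic energy between the minima at the two ends of the path at ωB97M-V/def2-TZVP//B3LYP-D3(BJ)/def2-SVP in the gas phase.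

Does the medium change the climb? Going from the gas phase to the SMD (solvation model based on density) continuum model of acetonitrile at B3LYP-D3(BJ)/def2-SVP, in electronic energy, moves the barrier, counted from the reactant at its lowest located minimum, by 0.6 kcal/mol, which counts as about the same. Going from the gas phase to the SMD (solvation model based on density) continuum model of toluene at B3LYP-D3(BJ)/def2-SVP, in electronic energy, moves the barrier, counted from the reactant at its lowest located minimum, by 0.2 kcal/mol, which counts as about the same.

Now the height of the climb itself. Keeping the structures of the saddle point and of the minima on both sides as B3LYP-D3(BJ)/def2-SVP gave them, the barrier in electronic energy above the minimum at the reactant end of the path in the gas phase is 41.7 kcal/mol at B3LYP-D3(BJ)/def2-SVP, 49.2 kcal/mol at M06-2X/def2-TZVP, 42.6 kcal/mol at ωB97X-D/6-311+G(d,p), 48.9 kcal/mol at ωB97X-D/def2-SVP and 44.4 kcal/mol at ωB97M-V/def2-TZVP. The blind forecast of 33.0 kcal/mol for the barrier in electronic energy above the minimum at the reactant end of the path at ωB97M-V/def2-TZVP//B3LYP-D3(BJ)/def2-SVP in the gas phase lies 11.4 kcal/mol under the calculated value.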